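How far along its path does the saddle point of this step lie, and where does that place the step among others of its class? At the reactant end of the path, before any bond has started to change, the step stands as drawn: `CO/[CH:3]=[CH:1]\[CH:5]=[CH:6]/[CH:2]=[CH2:4]>>CO[C@H:3]1[CH2:4][CH:2]=[CH:6][CH:5]=[CH:1]1`. The step drawn here, read from left to right, is a 6 pi electrocyclic ring closure.

The reactant is an open chain of six carbons, bonded in the order C3, C1, C5, C6, C2, C4, with double and single bonds alternating along it. The double bonds join C3 to C1, C5 to C6 and C2 to C4; the single bonds of the chain join C1 to C5 and C6 to C2. One end of the chain, C3, carries a methoxy group through its oxygen, along with one hydrogen. The other end, C4, is a methylene end with two hydrogens. The four inner carbons, C1, C5, C6 and C2, each carry one hydrogen and no other group. The methoxy group is the one substituent on the chain, and it stands on a carbon of the new bond; C1, the neighbour of C3 along the chain, bears hydrogen alone.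

One new bond forms: C4-C3 closes between the two ends of the chain, so the chain becomes a ring. No bond breaks. The other five bonds that change keep their atoms joined and alter their order. C2-C6 rises to a double bond, and C5-C1 rises to a double bond. C4-C2 drops to a single bond, C6-C5 drops to a single bond, and C1-C3 drops to a single bond.

The product is a ring of six carbons with two double bonds, one joining C2 to C6 and one joining C5 to C1, linked through the single bond C6-C5. C4 is now a ring methylene between C3 and C2. C3 still bears the methoxy group and its hydrogen, and with C1 and C4 it has four different neighbours, drawn as a stereocentre of defined configuration.

At B3LYP-D3(BJ)/def2-SVP in the gas phase: electronic energies, counted from the minimum at the reactant end of the path; a bond's progress is the share made of its change in Wiberg bond order between the path's two ends. The step has a barrier of 23.6 kcal/mol and a reaction energy of -20.2 kcal/mol. At the saddle point C4-C3 measures 2.25 Å (bond order 0.41). The forming bond has come 41% of its way at the saddle point; the 174 steps of its class computed alike show a median of 40%, eight of ten between 37% and 41%: this step lies at the upper edge of that span, within a point of its end. Of these steps the half with a reaction energy of -22.7 kcal/mol or under has its saddle points at a median of 41%, the other half at 39%: 2 points apart, the more downhill half the further along, but step by step the tie is weak (a correlation of -0.45 between reaction energy and progress; short of -0.50): in this class the two halves do not part clearly; this step is of the less downhill half. Three classes computed alike, in the order of their median reaction energies, each with that median and with the median of how far the bonds have come at its saddle points: a 1,3-dipolar cycloaddition of an azomethine ylide to an alkyne, 123 steps: -67.2 kcal/mol, 21%; this step's class, 174 steps: -22.7 kcal/mol, 40%; a cheletropic loss of sulfur dioxide from a 3-sulfolene to a diene, 408 steps: +1.1 kcal/mol, 54%. In this step's class the bonds have come within 3 points of the class's median in eight of ten or more of the steps: so much to allow for on a next step of the class. At the more reliable ωB97M-V/def2-TZVP the median reaction energy for the cheletropic loss of sulfur dioxide from a 3-sulfolene to a diene would be about +14 kcal/mol in place of +1.1 kcal/mol.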